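We begin with what the forecaster could see: the structures of the two molecules, the bonds that change, the level and the medium, and nothing of any calculated number. Let us put the step on the board: `COC(=O)[N-:1][N+:9](C)=[CH2:4].CS[C:8]#[CH:3]>>COC(=O)[N:1]1[N:9](C)[CH2:4][C:8](SC)=[CH:3]1`. As drawn, from left to right, this step is a 1,3-dipolar cycloaddition of an azomethine imine to an alkyne. Partner A is `[CH2:4]=[N+:9](C)[N-:1]C(=O)OC`, which bears N1, C4 and N9, and partner B is `[CH:3]#[C:8]SC`, which bears C3 and C8.

Let us read the drawing slowly. In partner A, N1 carries the ester group and a formal negative charge, N9 carries a methyl group and a formal positive charge, and C4 is a methylene end joined to N9 by a double bond. In partner B, a triple bond joins C8 and C3; C8 bears the methylthio group, and C3 is the terminal carbon with its hydrogen. Two bonds form, C4-C8 and N1-C3, and C4-N9 drops to a single bond, while C8-C3 drops to a double bond. The product as drawn is a five-membered ring.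

What would one make of this with no computer at hand? The forecaster reasoned that the ester group would lower the orbitals of partner A and leave N1 as its largest nucleophilic lobe. It reasoned that the methylthio group should concentrate the frontier orbitals on C3. The forecaster concluded that N1 and C3 should pair as the two largest lobes; it expected N1-C3 to be clearly the shorter of the forming bonds at the transition state, with C4-C8 expected to stand longer. The forecaster judged the dipole reactive and the alkyne activated by its sulfur substituent. It reasoned that a stiff triple bond should make the alkyne a less willing partner than an alkene, and it guessed the barrier from those two considerations. The forecaster argued that two new sigma bonds and a large exothermic driving force should mean an early transition state, with both forming bonds still long.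

Now we leave all that on the left of the board and turn to the calculation, one item after another. We start with the geometry of the saddle point, and the structure found has a single imaginary frequency of 356i cm-1. Along the bond from the methylene end, the optimised structure has C4-C8 at 2.29 Å at the transition state. The forecast of 2.45 Å for C4-C8 came out 0.16 Å too long. Across the ring we come to the nitrogen end, with N1-C3 at 2.26 Å. The forecast of 2.15 Å for N1-C3 came out 0.11 Å too short, which counts as a hit. For scale, we write beside these C4-C8 at 1.52 Å at the product end of the path and N1-C3 at 1.41 Å. Which of the two carries the motion over the saddle point? Of the stretching of the two forming bonds in the imaginary mode, C4-C8 makes up 64%.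

Next we want a measure of bonding. By bond order is meant the Wiberg bond order in the IAO basis, by charge the IAO charge, at B3LYP-D3(BJ)/def2-SVP. With that measure we write up a C4-C8 bond order of 0.28 at the transition state and an N1-C3 bond order of 0.26. The two bonds drawn in the partners show a C4-N9 bond order of 1.44 and a C8-C3 bond order of 2.46. How far does that carry the new bonds? C4-C8 stands at 28% of its change in bond order, and N1-C3 stands at 23% of its change in bond order. The two forming bonds have made 26% of their change in bond order on average. The blind forecast that the transition state would be early holds: the saddle point is early.

We stay with partner A for a moment and follow its two reacting ends along the path. The nitrogen end starts as N1 with a charge of -0.39 e at the reactant end of the path, and then we find N1 with a charge of -0.32 e at the transition state. The methylene end starts as C4 with a charge of -0.23 e at the reactant end of the path, and then we find C4 with a charge of -0.17 e at the transition state.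

Now we need energies, and we fix their convention on the board. The level is PBE0-D3(BJ)/def2-TZVP//B3LYP-D3(BJ)/def2-SVP in the gas phase, the energies are given in electronic energy and a barrier is counted from the separated molecules, unless something else is named. Between the two partners, the gap from the HOMO of partner A to the LUMO of partner B at B3LYP-D3(BJ)/def2-SVP, 6.1 eV, is larger than the gap from the HOMO of partner B to the LUMO of partner A at B3LYP-D3(BJ)/def2-SVP, 4.7 eV. We can split the climb to the saddle point into the cost of bending each partner and the contact between the bent partners. The 11.8 kcal/mol of electronic energy to distort partner A, the 8.1 kcal/mol of electronic energy to distort partner B and the electronic interaction energy of -17.5 kcal/mol between them add up to the barrier of 2.4 kcal/mol in electronic energy above the separated molecules at B3LYP-D3(BJ)/def2-SVP in the gas phase. From one side of the arrow to the other, the step comes to a reaction energy of -67.5 kcal/mol between the separate, relaxed molecules of the two sides, in electronic energy at PBE0-D3(BJ)/def2-TZVP//B3LYP-D3(BJ)/def2-SVP in the gas phase. A continuum medium is the next thing we try. At B3LYP-D3(BJ)/def2-SVP, in electronic energy, the SMD (solvation model based on density) continuum model of acetonitrile in place of the gas phase raises the barrier, counted from the separated molecules, by 2.2 kcal/mol. At B3LYP-D3(BJ)/def2-SVP, in electronic energy, the SMD (solvation model based on density) continuum model of toluene in place of the gas phase moves the barrier, counted from the separated molecules, by 0.6 kcal/mol: the two values count as about the same.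

And how high is the saddle point when one geometry meets several methods? One set of structures, the saddle point and the minima on both sides as optimised at B3LYP-D3(BJ)/def2-SVP, gives a barrier in electronic energy above the separated molecules in the gas phase of 2.4 kcal/mol at B3LYP-D3(BJ)/def2-SVP, 7.2 kcal/mol at M06-2X/def2-TZVP, 6.1 kcal/mol at ωB97M-V/def2-TZVP, 8.7 kcal/mol at ωB97X-D/def2-TZVP and 4.0 kcal/mol at PBE0-D3(BJ)/def2-TZVP. The blind forecast of 14.0 kcal/mol for the barrier in electronic energy above the separated molecules at PBE0-D3(BJ)/def2-TZVP//B3LYP-D3(BJ)/def2-SVP in the gas phase came out 10.0 kcal/mol too high. PBE0-D3(BJ)/def2-TZVP puts this step's reaction energy too low: on the same geometries ωB97M-V/def2-TZVP gives -63.8 kcal/mol.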